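The question is what separates the boat path from the chair path in the rearrangement `CCC(=O)/[CH:7]=[CH:8]\[O:1][CH2:9]/[CH:4]=[CH:6]/C>>CCC(=O)[C@H:7]([C@@H:6](C)[CH:4]=[CH2:9])[CH:8]=[O:1]`.

The reactant `CCC(=O)/[CH:7]=[CH:8]\[O:1][CH2:9]/[CH:4]=[CH:6]/C` carries a methyl group on C6 and a propanoyl group on C7. C7 is doubly bonded to C8, and C8 carries the ether oxygen O1. O1 is joined to the methylene carbon C9, C9 is joined to C4, and C4 is doubly bonded to C6. As drawn, the propanoyl group stands cis to O1 across the double bond between C7 and C8, and the methyl group stands trans to C9 across the double bond between C4 and C6.

Both paths change the same bonds. C7-C6 forms and O1-C9 breaks. C8-O1 rises to a double bond and C9-C4 rises to a double bond, while C7-C8 drops to a single bond and C4-C6 drops to a single bond. The paths go by the shape of the ring: the reacting atoms form a ring of six atoms, a boat on one path and a chair on the other, with the propanoyl carbonyl group s-trans to the reacting C7-C8 double bond on both. The products, `[CH2:9]=[CH:4][C@H:6](C)[C@H:7]([CH:8]=[O:1])C(=O)CC` from the boat and `[CH2:9]=[CH:4][C@H:6](C)[C@@H:7]([CH:8]=[O:1])C(=O)CC` from the chair, differ in configuration at C7 and share it at C6.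

From these structures the forecaster reasoned that the methyl group on C6 would take a pseudo-equatorial place in the chair. It expected the propanoyl group on C7 to be forced pseudo-axial there, and it judged that the chair would tolerate this mild penalty. The forecaster thought that the boat would bring both groups into a flagpole or eclipsing relation with the ring hydrogens. It reasoned that the boat would also suffer eclipsing of the two half-bonds across the ring. The forecaster argued that nothing in this acyclic substrate would push the system toward the boat. The forecaster expected that the chair path would have the lower barrier, and it judged that the pseudo-axial propanoyl group would trim the margin somewhat.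

Barriers are counted from the reactant at its lowest located minimum; unless something else is named they are given in electronic energy, in the gas phase, at ωB97M-V/def2-TZVP//B3LYP-D3(BJ)/def2-SVP. As to the two shapes, the blind forecast that the chair path would have the lower barrier holds: the barrier in electronic energy above the reactant at its lowest located minimum at ωB97M-V/def2-TZVP//B3LYP-D3(BJ)/def2-SVP in the gas phase on the boat path, 34.4 kcal/mol, is higher than that on the chair path, 29.9 kcal/mol. The blind forecast of 3.5 kcal/mol for the gap by which the chair path would lie below the other, both barriers taken in electronic energy above the reactant at its lowest located minimum at ωB97M-V/def2-TZVP//B3LYP-D3(BJ)/def2-SVP in the gas phase, came out 1.0 kcal/mol too small, which counts as a hit.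

Now to the saddle points themselves, taking the boat path first. The bond orders are of Wiberg's kind, in the IAO basis, at B3LYP-D3(BJ)/def2-SVP. The optimised boat structure shows lengths of 2.57 Å for C7-C6 and 2.12 Å for O1-C9 at the boat transition state. There, O1-C9 is further along than C7-C6 at the boat transition state. The optimised chair structure shows lengths of 2.48 Å for C7-C6 and 2.07 Å for O1-C9 at the chair transition state, and at the chair transition state, O1-C9 is further along than C7-C6.

With both saddle points described, the verdict comes next: the chair path is favoured over the boat path, of the paths computed, and the barrier in electronic energy above the reactant at its lowest located minimum at ωB97M-V/def2-TZVP//B3LYP-D3(BJ)/def2-SVP in the gas phase of the chair path lies 4.5 kcal/mol below that of the boat path. For these two saddle points, the barrier in electronic energy above the reactant at its lowest located minimum at B3LYP-D3(BJ)/def2-SVP in the gas phase on the chair path, 24.0 kcal/mol, is lower than that on the boat path, 27.7 kcal/mol. On the product side, the reaction energy in electronic energy between the separate, relaxed molecules of the two sides at ωB97M-V/def2-TZVP//B3LYP-D3(BJ)/def2-SVP in the gas phase on the boat path, -14.2 kcal/mol, and that on the chair path, -14.3 kcal/mol, are about the same.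

How far have the bonds come at each saddle point? The mean share of their change in bond order that the two forming and breaking bonds have made at the boat transition state, 45%, and that at the chair transition state, 45%, are about the same, and the transition state is central in both paths. Next comes the synchronicity: the synchronicity at the boat transition state, 0.50, is smaller than that at the chair transition state, 0.58. For the breaking bond, O1-C9 at the chair transition state, 2.07 Å, is shorter than that bond at the boat transition state, 2.12 Å.

Does the C7-C6 distance at the transition state go along with the barrier here?

In this pair the lower barrier in electronic energy above the reactant at its lowest located minimum at ωB97M-V/def2-TZVP//B3LYP-D3(BJ)/def2-SVP in the gas phase goes with the shorter C7-C6 distance at the transition state.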